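Question: which bonds change in `FC(F)(F)O/[CH:6]=[CH:3]/[CH2:4][N:5]=[N+:8]=[N-:9]>>FC(F)(F)O[C@@H:6]([N:9]=[N+:8]=[N-:5])[CH:3]=[CH2:4]`, and what barrier does this step have?

In the reactant `[N-:9]=[N+:8]=[N:5][CH2:4]/[CH:3]=[CH:6]/OC(F)(F)F`, C6 bears one hydrogen and a trifluoromethoxy group, bound through its oxygen, and is joined by a double bond to C3. That double bond is drawn trans, with the oxygen on C6 opposite C4. C4 is a methylene carbon next to C3, and it holds the azide chain through N5, with N8 in the middle and N9 at the free end. The product is `C=C[C@H](N=[N+]=[N-])OC(F)(F)F`. As drawn, from left to right, this step is a [3,3]-sigmatropic shift of an allylic azide (Winstein rearrangement).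

N9-C6 forms, at the carbon that bears the trifluoromethoxy group, and N5-C4 breaks. C4-C3 rises to a double bond and C3-C6 drops to a single bond, which gives a vinyl group on C6 with C4 as its methylene end. N5 is now the free end of the azide, and the formal negative charge stands on N5 in the product, where the reactant has it on N9. C6 carries four different substituents in the product, namely hydrogen, the oxygen, N9 and C3, and it is drawn with one configuration.

Nothing was optimised in a solvent model: the gas-phase geometries are kept, and the energy in such a model is computed on them as they are; the barriers told here are electronic energies, all at B3LYP-D3(BJ)/def2-SVP; barriers are heights above the reactant at its lowest located minimum. From the gas phase to a conductor-like polarizable continuum model of acetonitrile this step's barrier goes from 25.5 kcal/mol to 23.9 kcal/mol; that makes a shift of -1.6 kcal/mol. Looking at all 140 counted steps of this class, the shifts centre on a median of -1.7 kcal/mol, with eight of ten inside -2.6 kcal/mol to -0.7 kcal/mol; this step belongs to those counted and lies within that span. For a further step that belongs to this class, take 1.7 kcal/mol off the value in the gas phase, and the result estimates that step's barrier in the conductor-like model of acetonitrile, plus or minus 1.0 kcal/mol (so far does the span reach from its median); the margin speaks of the shift alone and leaves open whether the continuum model is right; with 1.0 kcal/mol of margin on 1.7 kcal/mol, eight cases of ten share the sign of the shift, while its size runs from -2.6 kcal/mol to -0.7 kcal/mol. For the step at hand, 25.5 kcal/mol less 1.7 kcal/mol gives 23.8 kcal/mol; the calculation in the conductor-like model of acetonitrile gives 23.9 kcal/mol; the gap, 0.1 kcal/mol, lies inside the margin; had nothing been taken off, 1.6 kcal/mol would lie between the two.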